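I start with what the forecaster had in hand. It had the two structures, the list of bonds that change, the method and the medium. It had no energy, no distance and no bond order from any calculation.

The open chain is `N/[N:3]=[C:2](O)\[C:8](N)=[CH:9]\N`. The ring is `N[N:3]1[C@H:9](N)[C:8](N)=[C:2]1O`. I read the chain as N3, C2, C8, C9. N3 carries an amino group. C2 carries a hydroxyl group. C8 and C9 each carry an amino group. In the product N3 is joined to C9, so a ring of four atoms closes. C9-N3 forms. C8-C9 drops to a single bond. C2-C8 rises to a double bond. C2-N3 drops to a single bond. That is all the drawing tells me.

Now the forecaster's line of thought. The forecaster pictured a four-electron electrocyclic closure of the chain. It reasoned that every substituent pushes electrons, so that the step would keep its pericyclic character. The forecaster expected the donor groups at both ends to ease the twisted transition state somewhat. It also expected the cost to stay high, since a small ring with a double bond would be built and the conjugation of the chain would be lost. The forecaster thought that the product should lie above the reactant. From that it inferred that the transition state should look like the ring, with the new bond already rather short.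

I turn to the calculation. For the shape of the path, the path runs in one stage. The geometry comes next. The calculation gives a C9-N3 distance of 2.17 Å at the transition state, and a C9-N3 distance of 1.56 Å at the product end of the path.

How far have the bonds changed at that point? A word on definitions: the bond orders are of Wiberg's kind, in the IAO basis and the charges are IAO charges, at B3LYP-D3(BJ)/def2-SVP. The calculation gives C9-N3 with a bond order of 0.42 at the transition state. Around the ring it gives C8-C9 with a bond order of 1.14, C2-C8 with a bond order of 1.49 and C2-N3 with a bond order of 1.22. As a measure of progress, C9-N3 has made 46% of its change in bond order.

What do the two ends of the new bond carry? The calculation puts -0.30 e on N3 at the reactant end of the path and -0.02 e on C9. At the saddle point it puts -0.39 e on N3 at the transition state and 0.05 e on C9.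

Now I need energies. One convention for them: what follows is electronic energy at ωB97M-V/def2-TZVP on geometries from B3LYP-D3(BJ)/def2-SVP in the gas phase wherever nothing else is named, with each barrier counted from the minimum at the reactant end of the path. The calculation gives a 53.8 kcal/mol barrier in electronic energy above the minimum at the reactant end of the path at ωB97M-V/def2-TZVP//B3LYP-D3(BJ)/def2-SVP in the gas phase. For the ring against the chain it gives a reaction energy of 26.8 kcal/mol in electronic energy between the minima at the two ends of the path at ωB97M-V/def2-TZVP//B3LYP-D3(BJ)/def2-SVP in the gas phase.

I go through the guesses one at a time. On the length of the new bond: the blind forecast of 2.02 Å for C9-N3 at the transition state came out 0.15 Å too short, which counts as a hit. On the place of the saddle point along the path: the blind forecast that the transition state would be late does not hold: the transition state is central. On the height of the climb: the blind forecast of 37.0 kcal/mol for the barrier in electronic energy above the minimum at the reactant end of the path at ωB97M-V/def2-TZVP//B3LYP-D3(BJ)/def2-SVP in the gas phase came out 16.8 kcal/mol too low.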